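Start with the drawing. The alkene is `C/[CH:5]=[CH:7]/CO`, drawn trans: C5 carries a methyl group, C7 carries a hydroxymethyl group, and each of the two carbons keeps one hydrogen. The hydroxyl oxygen sits one carbon away from C7. The partner is nitrous oxide, `[N-:1]=[N+:2]=[O:8]`, a chain of three atoms with N2 in the middle. As drawn, N1 has the formal negative charge, N2 has the formal positive charge, and O8 is neutral.

Two bonds form on each path, and the fork is a question of which end of the chain meets which alkene carbon. Path 1 is `[N-:1]=[N+:2]=[O:8].C/[CH:5]=[CH:7]/CO>>C[C@H:5]1[O:8][N:2]=[N:1][C@@H:7]1CO`: O8-C5 forms and N1-C7 forms, giving `C[C@H]1ON=N[C@@H]1CO`. Path 2 is `[N-:1]=[N+:2]=[O:8].C/[CH:5]=[CH:7]/CO>>C[C@H:5]1[N:1]=[N:2][O:8][C@@H:7]1CO`: O8-C7 forms and N1-C5 forms, giving `C[C@H:5]1[N:1]=[N:2][O:8][C@@H:7]1CO`. Each product holds a five-membered ring. Its atoms run C5, O8, N2, N1, C7 on path 1 and C5, N1, N2, O8, C7 on path 2. On both paths C5-C7 drops to a single bond, and O8-N2 drops to a single bond as well. The oxygen therefore ends up beside the methyl-bearing carbon on path 1 and beside the hydroxymethyl-bearing carbon on path 2.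

Now what one would expect from the structures alone. The forecaster reasoned that N1 would be the electrophilic end of the chain and O8 the nucleophilic end. The forecaster judged that the methyl group would be a slightly better donor than the hydroxymethyl group. The oxygen of the hydroxymethyl group was thought to withdraw inductively through the intervening carbon. Donation from the methyl group should push the occupied pi coefficient of the alkene toward C7. The forecaster expected that N1 would go onto C7 and that O8 would go onto C5. The forecaster argued that a weak contact between the hydroxyl hydrogen and the developing nitrogen lone pair could lower the transition state of path 1. The forecaster judged that the oxygen terminus on path 2 would be less able to accept such contact. The forecaster expected that path 1 would have the lower barrier.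

Energies now: unless something else is named, an energy here is an electronic energy at ωB97M-V/def2-TZVP on geometries from B3LYP-D3(BJ)/def2-SVP in the gas phase and a barrier is counted from the separated molecules. The blind forecast that path 1 would have the lower barrier does not hold: the barrier in electronic energy above the separated molecules at ωB97M-V/def2-TZVP//B3LYP-D3(BJ)/def2-SVP in the gas phase on path 2, 26.8 kcal/mol, and that on path 1, 27.5 kcal/mol, are about the same.

Back to the geometries, where the reacting atoms form a ring of five atoms on either path. The optimised saddle point on the first route has lengths of 2.12 Å for O8-C5 and 2.03 Å for N1-C7 at the transition state of path 1. On the second route the optimised structure has lengths of 2.13 Å for O8-C7 and 2.01 Å for N1-C5 at the transition state of path 2.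

Setting the two barriers side by side, the barrier in electronic energy above the separated molecules at ωB97M-V/def2-TZVP//B3LYP-D3(BJ)/def2-SVP in the gas phase of path 1 and that of path 2 lie 0.7 kcal/mol apart, which counts as about the same. Path 2 and path 1 lie too close to name a winner.

Next, progress at the saddle points; bond orders are Wiberg bond orders in the IAO basis, at B3LYP-D3(BJ)/def2-SVP. The transition state is early in both paths. The two paths are about the same in the mean share of their change in bond order that the two forming bonds have made and the synchronicity, all at the transition state.

On the product side, the reaction energy in electronic energy between the separate, relaxed molecules of the two sides at ωB97M-V/def2-TZVP//B3LYP-D3(BJ)/def2-SVP in the gas phase on path 2, -16.2 kcal/mol, and that on path 1, -15.7 kcal/mol, are about the same.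

Last, a second look at the barriers: the barrier in electronic energy above the separated molecules at B3LYP-D3(BJ)/def2-SVP in the gas phase on path 2, 21.1 kcal/mol, and that on path 1, 21.5 kcal/mol, are about the same.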